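Here are the bonds to make and break in `CO[C:4](=[S:6])[O:8][c:1]1ccccc1>>CO[C:4]([S:6][c:1]1ccccc1)=[O:8]`: C1-S6 forms and C1-O8 breaks. As drawn, from left to right, this step is a 1,3 shift of an aryl group from oxygen to sulfur in O-aryl thiono compounds.

What sits on these atoms? C1 is a ring carbon of the phenyl group, and it starts on O8 and ends on S6. Both O8 and S6 are attached to C4, which also carries the methoxy group and keeps all three of its neighbours. What becomes of its two bonds to O8 and S6? In the reactant, C4-S6 is drawn double and O8-C4 single. In the product the drawing is reversed: O8-C4 rises to a double bond and C4-S6 drops to a single bond.

That leaves you with some open questions. How long are the two reacting bonds at the transition state? How far has each come, and how high is the climb?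

Go to the saddle point. The optimised structure has lengths of 2.31 Å for C1-S6 and 1.85 Å for C1-O8 at the transition state. At the two ends of the path you meet C1-O8 at 1.39 Å at the reactant end of the path and C1-S6 at 1.79 Å at the product end of the path.

To say how far each bond has come, you need one convention: by bond order is meant the Wiberg bond order in the IAO basis, by charge the IAO charge, at B3LYP-D3(BJ)/def2-SVP. The saddle point carries a bond order of 0.51 for C1-S6 at the transition state and a bond order of 0.43 for C1-O8. The pair on C4 shows a bond order of 1.40 for O8-C4 and a bond order of 1.29 for C4-S6. Now turn those orders into progress: C1-S6 has covered 51% of the way to its product bond order, and C1-O8 has covered 55% of the way to its product bond order. Which of the two has come further? At the transition state, C1-O8 and C1-S6 are about equally far along.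

Where does that place the saddle point between reactant and product? The two forming and breaking bonds have made 53% of their change in bond order on average at the transition state, and the transition state is central. Along the path the bonds change in one stage.

What is the motion across the saddle point? The structure has a single imaginary frequency of 581i cm-1, and C1-O8 makes up 74% of the stretching of the two forming and breaking bonds in the imaginary mode.

What about the two atoms that trade places on C1? The calculation has -0.31 e on O8 at the reactant end of the path against -0.40 e on O8 at the transition state. On the sulfur side you read -0.19 e on S6 at the reactant end of the path against -0.07 e on S6 at the transition state.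

Now the energies. Energies are given in electronic energy at ωB97M-V/def2-TZVP//B3LYP-D3(BJ)/def2-SVP in the gas phase and a barrier is counted from the reactant at its lowest located minimum, unless something else is named. How high is the climb? The calculation finds a 45.5 kcal/mol barrier at ωB97M-V/def2-TZVP//B3LYP-D3(BJ)/def2-SVP in the gas phase, in electronic energy, above the reactant at its lowest located minimum. And where does the step end? It ends with a -14.6 kcal/mol reaction energy at ωB97M-V/def2-TZVP//B3LYP-D3(BJ)/def2-SVP in the gas phase, in electronic energy, between the reactant and the product, each at its lowest located minimum.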